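Student: How far, and which way, is the barrier of a step like this corrected, and what margin do I keep on a further one?

Tutor: The ring of atoms in which the bonds change belongs to the saddle point of this reaction, `C[N:1]([C:7](=O)O)[CH:8](C)[NH2:9]>>C/[N:1]=[CH:8]\C.O=[C:7](O)[NH2:9]`. Sorted by what happens to the bonds, this step stands with steps that start from one molecule, from a public data set, recomputed at one level, in which likewise a carbon-nitrogen bond forms, two carbon-nitrogen bonds break and a carbon-nitrogen single bond becomes a double bond. Of a structure only the changing bonds, and which of them have an atom in common, decide on membership; 10 non-hydrogen atoms is the largest member's size. Take the one reactant. It is a carbamic acid substituted on nitrogen: N1 carries a methyl group, the carboxyl carbon C7 and the carbon C8. C7 bears a carbonyl oxygen and a hydroxyl group. C8 has two nitrogens on it, N1 and the amino nitrogen N9, and it also carries a methyl group and one hydrogen. N9 bears two hydrogens, and C8 is its one carbon neighbour in the reactant. In the transition state the reacting atoms N1, C7, N9 and C8 make up a ring of four atoms. There the amino nitrogen changes its carbon partner: C8-N9 breaks and C7-N9 forms. N1-C7 breaks as well, and C8-N1 rises to a double bond. Two molecules stand on the product side. One is an imine, whose new feature is the double bond between N1 and C8, with a methyl group on each of these atoms and one hydrogen on C8. The other is carbamic acid, in which C7 now bears N9 as its amino group.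

One level throughout, B3LYP-D3(BJ)/def2-SVP, geometries and harmonic frequencies included; 298.15 K, an ideal gas at 1 atm; in this class one molecule passes through the saddle point; each barrier is taken from the minimum at the reactant end of the path. Zero-point energy, thermal enthalpy and entropy all change on the way up; the first two changes, and minus the temperature times the third, make the electronic barrier a free energy of activation. In free energy the barrier of this step reads 64.7 kcal/mol, in electronic energy 66.7 kcal/mol: they differ by the correction, -2.0 kcal/mol. 156 steps counted for the class: a median correction of -1.9 kcal/mol, four in five between -3.6 kcal/mol and -0.6 kcal/mol; this step's correction lies inside that range. A margin of 1.7 kcal/mol around the electronic barrier less 1.9 kcal/mol took in at least four in five of these steps: keep it for a further step. The rule's answer for this step is 64.8 kcal/mol, the calculated barrier 64.7 kcal/mol; they part by 0.1 kcal/mol: inside the margin.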